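In `CN1N[C:3](=O)[O:7][CH:2]=[CH:5]1>>CN1N[C:3](=O)[CH:5]1[CH:2]=[O:7]`, C3-C5 forms. In the same step, C3-O7 breaks. In this step, as in every member of its class, a carbon-carbon bond forms, a carbon-oxygen bond breaks, a carbon-oxygen single bond becomes a double bond and a carbon-carbon double bond becomes a single bond; the members are steps that start from one molecule, all from a public data set and recomputed here. Membership goes by the changing bonds and by which of them share an atom, not by what else the molecule bears; the largest member has 10 non-hydrogen atoms.

What is the starting molecule? It is a single six-membered ring made of two adjacent nitrogens, C3, O7, C2 and C5. One nitrogen bears a methyl group and is bonded to C5; the other bears a hydrogen and is bonded to C3.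

What sits at the reacting atoms? C3 is a carbonyl carbon, with an oxygen of its own outside the ring. O7 is the ring oxygen that links C3 to C2. C2 and C5 each carry one hydrogen and are joined by the ring's double bond.

Which other bonds change? C2-O7 rises to a double bond and C2-C5 drops to a single bond. At the saddle point the reacting atoms C3, C5, C2 and O7 form a ring of four atoms.

What is new in the product? A ring of four members now holds the two nitrogens, C3 and C5. C5 bears one hydrogen and a formyl group, whose carbon is C2 and whose oxygen is O7.

Electronic energies in the gas phase, barriers from the minimum at the reactant end of the path; both levels on geometries from B3LYP-D3(BJ)/def2-SVP. -0.4 kcal/mol: by so much this step's barrier moves from B3LYP/def2-SVP, 64.2 kcal/mol, to B3LYP-D3(BJ)/def2-SVP, 63.8 kcal/mol. In its class, 82 steps computed alike, the same change comes to -0.6 kcal/mol in the median and to between -1.8 kcal/mol and -0.1 kcal/mol in eight of ten: this step lies inside that span. A median move of -0.6 kcal/mol is less than the scatter around it: the allowance counts for more than the median; for a next step of this class computed alike, add the class's median to its barrier at B3LYP/def2-SVP and allow 1.2 kcal/mol either way for the barrier at B3LYP-D3(BJ)/def2-SVP: of the steps counted, eight of ten or more bear that out. With nothing added this step's barriers at B3LYP/def2-SVP and at B3LYP-D3(BJ)/def2-SVP lie 0.4 kcal/mol apart; the class's median added gives a sum of 63.6 kcal/mol, 0.2 kcal/mol away: within the allowance. This step belongs to the 82 steps counted.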